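Trimethylsiloxy member: `O=c1o[cH:6][cH:5][cH:2][cH:8]1.C[Si](C)(C)O[CH:7]=[CH2:3]>>C[Si](C)(C)O[C@H:7]1[C@@H:8]2C(=O)O[C@@H:6]([CH:5]=[CH:2]2)[CH2:3]1`

4-methylphenyl member: `O=c1o[cH:6][cH:5][cH:2][cH:8]1.Cc1ccc([CH:7]=[CH2:3])cc1>>Cc1ccc([C@H:7]2[C@@H:8]3C(=O)O[C@@H:6]([CH:5]=[CH:2]3)[CH2:3]2)cc1`

Taken from left to right as drawn, each of the two reactions is a Diels-Alder reaction of a 2-pyrone with an alkene.

A single group separates the two reactions: C7 of the alkene carries a trimethylsiloxy group, bound through its oxygen, in the trimethylsiloxy member and a 4-methylphenyl group, bound through a ring carbon, in the 4-methylphenyl member. The left-hand side of each reaction holds two separate molecules. One is the pyrone, a ring of the ring oxygen, the carbonyl carbon, C8, C2, C5 and C6. The other is the alkene, in which C7 is doubly bonded to the methylene end C3. The right-hand side holds one molecule, a bridged bicycle with C6 and C8 as bridgeheads. Three two-atom bridges link these two atoms: the ring oxygen with the carbonyl carbon, C5 with C2, and C3 with C7. The same bonds change in both members. C8-C7 forms and C6-C3 forms. C7-C3 drops to a single bond. C8-C2 drops to a single bond, C5-C6 drops to a single bond, and C2-C5 rises to a double bond. No connection between two atoms is gone. In each member the changed group stands directly on C7, an atom whose bonds change. On the left-hand side this atom is an alkene carbon next to C3. On the right-hand side it is a ring carbon bonded to both C3 and C8.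

Neither the level nor the medium changes: each number is a reaction energy at B3LYP-D3(BJ)/def2-SVP in the gas phase; one definition serves both members: right-hand side less left-hand side, taken between the separate, relaxed molecules of the two sides; lower means further towards the negative; at 1.0 kcal/mol or less apart, two reaction energies are too close to call; the same structures, optimised at B3LYP-D3(BJ)/def2-SVP, are used for both kinds of energy, and the harmonic frequencies come from that level; free energy is meant at 298.15 K, with each molecule as an ideal gas at 1 atm; a product that is one molecule has less free motion than the two reactants had, and only the free energy counts that loss of entropy.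

The trimethylsiloxy member's reaction energy in electronic energy amounts to -24.7 kcal/mol, the 4-methylphenyl member's to -23.3 kcal/mol, so that the trimethylsiloxy member lies 1.4 kcal/mol lower.

In free energy the trimethylsiloxy member shows a reaction energy of -5.7 kcal/mol, the 4-methylphenyl member one of -4.6 kcal/mol: the trimethylsiloxy member is lower in reaction energy by 1.1 kcal/mol.

On paper, the 4-methylphenyl member's reaction forwards and the trimethylsiloxy member's backwards add up to an exchange, whose energy is the 4-methylphenyl member's reaction energy less the trimethylsiloxy member's.

On going from electronic energy to free energy the reaction energy of the trimethylsiloxy member shifts by +19.0 kcal/mol, the one of the 4-methylphenyl member by +18.7 kcal/mol; the difference was +1.4 kcal/mol and becomes +1.1 kcal/mol: a change of 0.3 kcal/mol.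

For 168 counted pairs from 123 reactions of the class, this change of the kind of energy shifts a reaction energy by 18.7 kcal/mol and the difference within a pair by 0.3 kcal/mol, median sizes; in eight pairs out of ten the difference changes by at most 0.7 kcal/mol; ranking is possible in electronic energy for 118 pairs: in free energy the ranking comes out the same in 105, opposite in none, too close to call in 13; this pair is one of the pairs counted for the class.

On a further pair from this class, the difference in electronic energy serves as the estimate in free energy, to within 0.7 kcal/mol eight times out of ten; the ranking is kept in 105 of 118 ranked pairs; single reaction energies are shifted at least twice as much, 18.7 kcal/mol against 0.3 kcal/mol in the median; the 0.7 kcal/mol reflects how the differences scatter, not how accurate the harmonic treatment is.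

For this pair the rule is off by 0.3 kcal/mol, a miss within the 0.7 kcal/mol that covers eight pairs in ten; and the trimethylsiloxy member keeps the lower reaction energy from electronic energy to free energy.

How often such an estimate holds was counted on some computed cases of the class; for further cases it may hold less often.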